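Which groups sit on the reacting atoms can be read off the drawing: `C[Si](C)(C)C/C=[C:6]1\[CH2:4][C:1](=O)[O:8]1>>C[Si](C)(C)CC=[C:6]=[CH2:4].O=[C:1]=[O:8]`.

As drawn, from left to right, this step is a loss of carbon dioxide from a 4-alkylidene beta-lactone to an allene.

What is the molecule on the left? It holds a four-membered ring of three carbons and one oxygen. C1 is the carbonyl carbon of that ring, bonded to the ring oxygen O8 and to C4. C4 is a methylene carbon with two hydrogens, and it links C1 to C6. C6 carries the ring oxygen O8 and, outside the ring, a double bond to a carbon with one hydrogen. That carbon bears the trimethylsilylmethyl group, which places silicon three bonds from C6. Neither C1 nor C6 carries a hydrogen.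

What stands on the right? There are two molecules. One is the allene, with C6 as its central carbon and C4 as its methylene end; the trimethylsilylmethyl group sits on its other end. The other is carbon dioxide, with C1 as its carbon and O8 as one of its two oxygens.

Which bonds are gone, and which are new? Two bonds break: C4-C1 breaks, and O8-C6 breaks. No two atoms are joined on the right that were unjoined on the left. C4-C6 rises to a double bond, and C1-O8 rises to a double bond.

A single level serves throughout, B3LYP-D3(BJ)/def2-SVP in the gas phase, for geometries and harmonic frequencies too; for both reaction energies the reactant side's energy is taken off the product side's: a difference between the separate, relaxed molecules of the two sides; throughout this class one molecule becomes two.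

This step has an electronic reaction energy of 1.4 kcal/mol; with zero-point energy it stands at -1.9 kcal/mol: a correction of -3.3 kcal/mol.

Every vibration keeps some energy even at absolute zero, its zero-point energy; where one molecule splits, some of its vibrations turn into translation and rotation of the two parts, which takes from the product side's zero-point energy.

Leaving the class aside and counting all 8,144 computed steps in which one molecule becomes two, none larger than 24 non-hydrogen atoms, the corrections have their median at -3.8 kcal/mol; -5.0 kcal/mol to -2.4 kcal/mol holds four in five; a step of an unknown class can go by this: take 3.8 kcal/mol off its electronic reaction energy, give or take 1.4 kcal/mol.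

Within the class, over 60 counted steps, the correction has its median at -3.1 kcal/mol; -3.3 kcal/mol to -2.9 kcal/mol holds four of five; this step's own correction lies at the lower end of that range.

The finer rule puts the reaction energy with zero-point energy of a further step of the class at its electronic reaction energy less 3.1 kcal/mol, margin 0.2 kcal/mol, as far as that range reaches from the median; the margins told here describe the correction's spread, not the reaction energy's accuracy.

The coarser rule, worked on this step, gives -2.4 kcal/mol where the calculation has -1.9 kcal/mol: 0.5 kcal/mol apart, inside the coarser rule's margin of 1.4 kcal/mol.

Worked with the class's median, 1.4 kcal/mol less 3.1 kcal/mol comes to -1.7 kcal/mol, 0.2 kcal/mol from the computed -1.9 kcal/mol, inside the class's margin of 0.2 kcal/mol; of the two the class's rule lands nearer.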